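Read the labels in `C[C:1](=N)[CH3:3].C[N:9](C)[C:7](=O)O>>[H]/N=[C:1](\C)[N:9](C)C.O=[C:7](O)[CH3:3]`: the bonds to make are C7-C3 and N9-C1, and the bonds to break are C3-C1 and N9-C7. By its class are meant the steps of two public data sets, computed anew, that share its pattern of bonds formed, broken and changed in order between the same elements.

What are you starting from? One partner, `C[C:1](=N)[CH3:3]`, is acetone imine. Its imine carbon C1 carries a double bond to an unlabelled nitrogen and two methyl groups, and the carbon of one of those methyl groups is C3. That nitrogen carries one hydrogen, and the other methyl group on C1 has no label at all. The other partner, `C[N:9](C)[C:7](=O)O`, is dimethylcarbamic acid. Its nitrogen N9 carries two methyl groups and the bond to C7, and C7 carries a carbonyl oxygen and a hydroxyl group.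

What does each reacting carbon give and take? C1 gives up the methyl carbon C3 and takes the nitrogen N9. C7 gives up N9 and takes C3. No hydrogen changes its partner, and the imine double bond, the carbonyl group and the hydroxyl group stand on both sides of the arrow. How many atoms are involved in this exchange? Four: at the saddle point C1, C3, C7 and N9 form a ring of four atoms.

And what comes out? You get `[H]/N=[C:1](\C)[N:9](C)C` and `O=[C:7](O)[CH3:3]`. In the amidine, C1 now bears N9 with its two methyl groups, along with the unlabelled methyl group and the imine nitrogen. In acetic acid, C7 now bears C3 as its methyl group.

Counted from the separated molecules: electronic energies, gas phase, geometries from B3LYP-D3(BJ)/def2-SVP throughout. This step's barrier is 96.0 kcal/mol at B3LYP/def2-SVP and 84.8 kcal/mol at B3LYP-D3(BJ)/def2-SVP: it moves by -11.2 kcal/mol. Among the 34 steps of its class computed alike the median move is -8.1 kcal/mol; between -9.6 kcal/mol and -6.8 kcal/mol lie eight of ten: this step lies under the lower end of that span. The barrier at B3LYP/def2-SVP with the class's median added came within 1.5 kcal/mol of the barrier at B3LYP-D3(BJ)/def2-SVP in eight of ten or more of these steps: allow for as much on a next step of the class. This step's own sum, 87.9 kcal/mol, misses its barrier at B3LYP-D3(BJ)/def2-SVP by 3.1 kcal/mol: more than the allowance; taken as it is, the barrier at B3LYP/def2-SVP misses that at B3LYP-D3(BJ)/def2-SVP by 11.2 kcal/mol; this step is one of the 34 steps counted.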